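How high is the barrier to the one new bond in this step? Here is the step as drawn: `n1([C@@H]2O[C@@H]([C@H]([C@]2(O)C)O)CO)c2nc(nc([C:7](OCC)=[CH2:8])c2nc1)N.C[CH:5]C>>O[C@@]1([C@@H]([C@H](O[C@H]1n1cnc2c(nc(N)nc12)[C:7]([CH2:8][CH:5](C)C)OCC)CO)O)C`

As drawn, the step is an attack of a carbon radical on the methylene carbon of a vinyl arene.

I read the left side. The substrate has a double bond between C7 and C8. C8 carries two hydrogens and nothing else. C7 carries an ethoxy group and a carbon of the fused ring system. That ring system bears an amino group and, on a ring nitrogen, a five-membered oxygen ring with hydroxyl groups. The partner is the isopropyl radical. Its reacting atom is C5, which carries two methyl groups and one hydrogen.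

Now the bonds. C8-C5 forms. No bond breaks as drawn. C8-C7 falls to a single bond. On the right side, the radical centre is drawn on C7, beside the ethoxy oxygen and the ring carbon.

I need two answers from the saddle point. How far apart are C8 and C5 there? How much has C8-C7 stretched from its double-bond length?

The computed structure shows C8-C5 of length 2.43 Å at the saddle, with a C8-C7 distance of 1.35 Å at the transition state. For comparison I take C8-C7 at 1.33 Å at the start of the path. Then I take C8-C7 at 1.49 Å at the path's end, beside C8-C5 of length 1.54 Å at the path's product end.

Now I turn to the energy. For the energies, the zero is the complex of both partners, with gas-phase electronic energy. A neural network potential named OrbMol v2 produced energies and coordinates.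

So, back to my opening question. The climb to the saddle point comes out as a barrier of 6.5 kcal/mol. Where does the step end? The computation shows a -33.9 kcal/mol reaction energy, from one end of the path to the other. Only one starting conformer and arrangement of the partners was followed. The potential was trained to match ωB97M-V/def2-TZVPD.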